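`C/[CH:1]=[CH:3]/[CH:4]=[CH2:5].Clc1ccccc1[CH:6]=[O:2]`

Notes to self on this step. C1 carries a methyl group, C5 is a plain methylene end, and C3 and C4 sit between them in the chain. C6 is an aldehyde carbon, O2 is its oxygen, and C6 bears an aryl ring with a chlorine ortho to it.

As drawn: `C/[CH:1]=[CH:3]/[CH:4]=[CH2:5].Clc1ccccc1[CH:6]=[O:2]>>C[C@@H:1]1[CH:3]=[CH:4][CH2:5][C@@H:6](c2ccccc2Cl)[O:2]1`.

As drawn, from left to right, this step is a hetero-Diels-Alder reaction of a diene with a heterodienophile.

C5-C6 forms and C1-O2 forms, which closes a ring of six atoms. C6-O2 drops to a single bond, C3-C1 drops to a single bond, C5-C4 drops to a single bond, and C4-C3 rises to a double bond.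

The forecaster reasoned that a carbonyl is a poor dienophile toward an unactivated hydrocarbon diene. It argued that the strong aldehyde pi bond and the aryl ring conjugated with it should stabilise the reactant. The forecaster expected small help from the chlorine on the ring and from the methyl group on C1. It expected the barrier to lie above that of an all-carbon cycloaddition with an activated alkene. For the energy of the whole step, the forecaster reasoned that turning two pi bonds into two single bonds should release energy. The forecaster argued that a carbon-oxygen pi bond is worth more than a carbon-carbon one and that losing the aryl conjugation would reduce the driving force further. The step should be moderately downhill and far less exothermic than an all-carbon counterpart.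

Now the energies. Unless something else is named, barriers are counted from the separated molecules and given in electronic energy, in the gas phase, at ωB97M-V/def2-TZVP//B3LYP-D3(BJ)/def2-SVP. The path computed for this step runs through the exo saddle point, though the endo one is lower in energy.

The calculation lands on a barrier of 22.0 kcal/mol above the separated molecules, in electronic energy at ωB97M-V/def2-TZVP//B3LYP-D3(BJ)/def2-SVP in the gas phase. On the climb itself, the blind forecast of 28.0 kcal/mol for the barrier in electronic energy above the separated molecules at ωB97M-V/def2-TZVP//B3LYP-D3(BJ)/def2-SVP in the gas phase came out 6.0 kcal/mol too high.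

Same saddle point, next kind of energy: the zero-point correction gives a barrier of 23.9 kcal/mol above the separated molecules, in electronic energy with zero-point energy at ωB97M-V/def2-TZVP//B3LYP-D3(BJ)/def2-SVP in the gas phase.

The next quantity is the heat taken up at constant pressure in going from reactants to saddle point. Here the enthalpy stands at a barrier of 23.0 kcal/mol above the separated molecules, in enthalpy at ωB97M-V/def2-TZVP//B3LYP-D3(BJ)/def2-SVP in the gas phase.

Free energy comes next, with a barrier of 37.2 kcal/mol above the separated molecules, in free energy (harmonic, 1 atm) at ωB97M-V/def2-TZVP//B3LYP-D3(BJ)/def2-SVP in the gas phase. The treatment of the low modes is the following choice, and it gives a barrier of 38.1 kcal/mol above the separated molecules, in free energy (low modes after Grimme, 1 atm) at ωB97M-V/def2-TZVP//B3LYP-D3(BJ)/def2-SVP in the gas phase. The last choice is the standard state, where the harmonic treatment stands at a barrier of 35.3 kcal/mol above the separated molecules, in free energy (harmonic, 1 M) at ωB97M-V/def2-TZVP//B3LYP-D3(BJ)/def2-SVP in the gas phase. With the low modes treated, the same choice leaves a barrier of 36.2 kcal/mol above the separated molecules, in free energy (low modes after Grimme, 1 M) at ωB97M-V/def2-TZVP//B3LYP-D3(BJ)/def2-SVP in the gas phase.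

Now where the step leads. The step has a reaction energy that comes to -23.3 kcal/mol between the minima at the two ends of the path, in electronic energy at ωB97M-V/def2-TZVP//B3LYP-D3(BJ)/def2-SVP in the gas phase. The geometry calculation has a reaction energy that comes to -19.0 kcal/mol between the minima at the two ends of the path, in electronic energy at B3LYP-D3(BJ)/def2-SVP in the gas phase. Last comes a reaction energy that comes to -26.8 kcal/mol between the separate, relaxed molecules of the two sides, in electronic energy at ωB97M-V/def2-TZVP//B3LYP-D3(BJ)/def2-SVP in the gas phase. The blind forecast of -14.0 kcal/mol for the reaction energy in electronic energy between the separate, relaxed molecules of the two sides at ωB97M-V/def2-TZVP//B3LYP-D3(BJ)/def2-SVP in the gas phase came out 12.8 kcal/mol too high.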